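Student: When somebody quotes "the barrier" for the carbonyl oxide adding to cyclopentanone, which number do they mean?

Tutor: Start from the drawings. In `[O+:5]([O-:4])=[CH2:8]` the methylene carbon C8 bears only hydrogens and is joined to O5, which carries the formal positive charge; the terminal O4 carries the negative one. In `C1CC[C:2](=[O:9])C1` the carbonyl carbon C2 sits between two ring methylene groups and is doubly bonded to O9. The product `C1CC[C:2]2(C1)[O:4][O:5][CH2:8][O:9]2` is a spiro compound with C2 as the shared atom. To get there, O4-C2 forms and C8-O9 forms, while C8-O5 drops to a single bond and O9-C2 drops to a single bond. At the transition state the reacting atoms make a ring of five.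

From the structures alone, the forecaster reasoned that the carbonyl oxide would be a reactive, high-energy dipole whose additions to carbonyl groups should be easy. It reasoned that the two alkyl groups on C2 would make the ketone a poorer partner than an aldehyde. The forecaster thought that the unsubstituted C8 would keep the climb low but positive. Trading two pi bonds for two sigma bonds should, in the forecaster's view, release much energy.

Now the convention: the level is ωB97M-V/def2-TZVP//B3LYP-D3(BJ)/def2-SVP in the gas phase and the energies are given in electronic energy, unless something else is named; a barrier is counted from the separated molecules. For the saddle point the calculation finds a barrier of -9.9 kcal/mol in electronic energy above the separated molecules at ωB97M-V/def2-TZVP//B3LYP-D3(BJ)/def2-SVP in the gas phase. On that number, the blind forecast of 8.0 kcal/mol for the barrier in electronic energy above the separated molecules at ωB97M-V/def2-TZVP//B3LYP-D3(BJ)/def2-SVP in the gas phase was 17.9 kcal/mol too high. The other side of the step comes out as a reaction energy in electronic energy between the separate, relaxed molecules of the two sides at ωB97M-V/def2-TZVP//B3LYP-D3(BJ)/def2-SVP in the gas phase that comes to -56.6 kcal/mol. The blind forecast of -43.0 kcal/mol for the reaction energy in electronic energy between the separate, relaxed molecules of the two sides at ωB97M-V/def2-TZVP//B3LYP-D3(BJ)/def2-SVP in the gas phase was 13.6 kcal/mol too high.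

The starting point of the count comes next. The two partners form a complex on their way in, and from it the same saddle point has a barrier of 1.8 kcal/mol in electronic energy above the complex of the two partners at ωB97M-V/def2-TZVP//B3LYP-D3(BJ)/def2-SVP in the gas phase. At the geometry's own level, counted from the complex of the two partners the barrier in electronic energy at B3LYP-D3(BJ)/def2-SVP in the gas phase is 13.0 kcal/mol higher than counted from the separated molecules. The depth of the complex is no sharp number here: in a double-zeta basis close partners borrow each other's basis functions, and that lowers both the complex and the transition state by a few kcal/mol against the separated molecules.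

Then the level of theory. Keeping the structures of the saddle point and of the minima on both sides as B3LYP-D3(BJ)/def2-SVP gave them, the barrier in electronic energy above the separated molecules in the gas phase is -11.2 kcal/mol at B3LYP-D3(BJ)/def2-SVP, -7.2 kcal/mol at B3LYP-D3(BJ)/def2-TZVP, -8.8 kcal/mol at M06-2X/def2-TZVP, -5.6 kcal/mol at ωB97X-D/def2-TZVP and -9.9 kcal/mol at ωB97M-V/def2-TZVP. Taking the shifts one at a time, set against B3LYP-D3(BJ)/def2-SVP, B3LYP-D3(BJ)/def2-TZVP//B3LYP-D3(BJ)/def2-SVP raises the barrier, counted from the separated molecules, by 4.0 kcal/mol, both in electronic energy in the gas phase. With another functional, set against B3LYP-D3(BJ)/def2-SVP, M06-2X/def2-TZVP//B3LYP-D3(BJ)/def2-SVP raises the barrier, counted from the separated molecules, by 2.4 kcal/mol, both in electronic energy in the gas phase. Finally, set against B3LYP-D3(BJ)/def2-SVP, ωB97X-D/def2-TZVP//B3LYP-D3(BJ)/def2-SVP raises the barrier, counted from the separated molecules, by 5.6 kcal/mol, both in electronic energy in the gas phase.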